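`N#CC[C:3]#[N+:6][S-:1].FC(F)(F)/[N:7]=[CH:9]/c1ccccc1>>N#CC[C:3]1=[N:6][S:1][C@H:9](c2ccccc2)[N:7]1C(F)(F)F`

`[CH:3]#[N+:6][S-:1].FC(F)(F)/[N:7]=[CH:9]/c1ccccc1>>FC(F)(F)[N:7]1[CH:3]=[N:6][S:1][C@H:9]1c1ccccc1`

The two reactions shown share their class: either one, taken from left to right as drawn, is a 1,3-dipolar cycloaddition of a nitrile sulfide to an imine.

The imine is the same in both reactions: N7 and C9 are joined by a double bond, N7 bears a trifluoromethyl group, and C9 bears a phenyl group and a hydrogen atom. On the left-hand side of each reaction this imine stands beside a separate nitrile sulfide, in which C3 is triply bonded to N6 and N6 is bonded to S1, with a formal positive charge on N6 and a formal negative charge on S1. The right-hand side of each reaction is one molecule with a five-membered ring. Its ring runs from C3 through N6, S1, C9 and N7 back to C3. The right-hand side has two bonds that the left-hand side lacks: C3-N7 is a new bond, and S1-C9 is a new bond. C3-N6 is drawn as a triple bond on the left-hand side and as a double bond on the right-hand side. N7-C9 drops to a single bond. The formal charges on N6 and S1 are gone. The one group that is changed sits on C3, on each side of the reaction. In the cyanomethyl member, the methylene carbon of the cyanomethyl group is bonded directly to C3, and the cyano end lies further off, beyond that carbon. In the hydrogen member, a hydrogen atom takes that place on C3. C3 is itself an atom whose bonds change.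

The four numbers rest on the structures optimised at B3LYP-D3(BJ)/def2-SVP, on which the harmonic frequencies are computed at the same level; a difference of 1.0 kcal/mol or less is too close to call; above that, the lower reaction energy is the more negative or less positive one; one definition serves both members: right-hand side less left-hand side, taken between the separate, relaxed molecules of the two sides; only the kind of energy changes; level and medium stay B3LYP-D3(BJ)/def2-SVP and the gas phase; each free energy is that of ideal gases at 1 atm and 298.15 K; both reactions join two molecules into one; the entropy lost with the free motion of two molecules enters only the free energy, with a plus sign.

The cyanomethyl member has a reaction energy of -41.1 kcal/mol in electronic energy, the hydrogen member one of -38.8 kcal/mol: a difference of 2.3 kcal/mol, and the cyanomethyl member lies lower.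

The reaction energies in free energy are -23.9 kcal/mol (the cyanomethyl member) and -23.5 kcal/mol (the hydrogen member); the two differ by 0.4 kcal/mol: too close to call.

Subtracting the cyanomethyl member's reaction energy from the hydrogen member's gives the energy of a formal exchange: the hydrogen member's reaction forwards, the cyanomethyl member's backwards.

The step from electronic energy to free energy changes the reaction energy of the cyanomethyl member by +17.2 kcal/mol and that of the hydrogen member by +15.3 kcal/mol; with its sign, the difference is +2.3 kcal/mol before and +0.4 kcal/mol after the change, 1.9 kcal/mol apart.

The count for this class covers 71 pairs built from 58 reactions: a reaction energy shifts by 17.4 kcal/mol in the median, a difference by 0.6 kcal/mol (sizes only); eight in ten differences change by 1.9 kcal/mol at most; a lower member is named in electronic energy in 54 pairs; in free energy that member stays lower in 49, gives way in none, and the call is too close in 5; this pair was itself counted for the class.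

In the case of one more pair from this class, the difference in electronic energy serves as the estimate in free energy, to within 1.9 kcal/mol eight times out of ten; in 49 of the 54 ranked pairs the lower member stays the same; single reaction energies are shifted at least twice as much, 17.4 kcal/mol against 0.6 kcal/mol in the median; the accuracy of the harmonic treatment is not what these counts test.

Carried over unchanged, this pair's difference would be off by 1.9 kcal/mol, within the 1.9 kcal/mol allowed; in electronic energy the lower reaction energy belongs to the cyanomethyl member; in free energy the call is too close.

How often such an estimate holds was counted on some computed cases of the class; for further cases it may hold less often.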